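Three bonds have to be made or broken in `[H]/N=[CH:5]/[NH:4][C:7](=O)[OH:6]>>[H]/N=[CH:5]/[OH:6].O=[C:7]=[NH:4]`: C5-O6 has to be made, while N4-C5 and C7-O6 have to be broken. This step is classed by the bonds that change in it: a carbon-oxygen bond forms, a carbon-nitrogen bond breaks, a carbon-oxygen bond breaks and a carbon-nitrogen single bond becomes a double bond; the other members are steps that start from one molecule, taken from two public data sets and computed anew, that share this pattern. The class takes in which changing bonds share an atom and leaves out all else in a structure; in size the members go up to 10 non-hydrogen atoms.

The reactant is a neutral carbamic acid whose nitrogen, N4, carries an iminomethyl group. It has six non-hydrogen atoms and no ring as drawn. N4 bears one hydrogen and stands between C5 and C7. C5 bears one hydrogen and a double bond to an unlabelled imine nitrogen, which has a hydrogen of its own. C7 bears a carbonyl oxygen and the hydroxyl oxygen O6, and O6 carries one hydrogen. Along the chain, C7 and N4 separate O6 from C5. At the saddle point, N4, C5, O6 and C7 form the ring of four reacting atoms. N4-C7 rises to a double bond in the same step. Two neutral molecules result. One is formimidic acid, whose C5 bears the hydroxyl oxygen O6 where the reactant had N4. The other is isocyanic acid, whose C7 has double bonds to N4 and to the carbonyl oxygen, and whose N4 has C7 as its one non-hydrogen neighbour.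

B3LYP-D3(BJ)/def2-SVP for energies, geometries and harmonic frequencies alike, an ideal gas at 298.15 K and 1 atm; in this class one molecule passes through the saddle point, and barriers count from the minimum at the reactant end of the path. Zero-point energy, thermal enthalpy and entropy all change on the way up; the first two changes, and minus the temperature times the third, make the electronic barrier a free energy of activation. A correction of -2.9 kcal/mol leads from this step's barrier of 76.4 kcal/mol in electronic energy to 73.5 kcal/mol in free energy. 134 steps of the class are counted: their median correction is -2.9 kcal/mol, and four of five run from -4.4 kcal/mol to -1.5 kcal/mol; this step's correction lies inside that range. On a further step of the class take 2.9 kcal/mol off the electronic barrier and keep a margin of 1.5 kcal/mol: that held in at least four of five counted steps. 76.4 kcal/mol less 2.9 kcal/mol leaves 73.5 kcal/mol; computed: 73.5 kcal/mol; the gap, 0.0 kcal/mol, lies inside the margin.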